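Start with the groups on and beside the reacting atoms in `COc1ccc([C:5]#[N+:3][CH-:4][C:2](OC)=[O:6])cc1>>COc1ccc(-[c:5]2[o:6][c:2](OC)[cH:4][n:3]2)cc1`. As drawn, from left to right, this step is a ring closure of a C-acyl nitrile ylide to an oxazole.

The molecule on the left is an open chain attached to a benzene ring. C5 carries that ring, which has a methoxy group para to the point of attachment. C5 is joined by a triple bond to N3, and N3 by a single bond to C4. N3 bears the formal positive charge. C4 bears the formal negative charge and one hydrogen. C4 is also bonded to C2, the carbonyl carbon of a methyl ester, and C2 has a double bond to O6 and a single bond to the methoxy oxygen of the ester.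

The molecule on the right has no formal charges and holds a five-membered ring with one oxygen and one nitrogen in it. In that ring, C5 stands between O6 and N3 and carries the methoxyphenyl group. C2 stands between O6 and C4 and carries a methoxy group. C4 stands between C2 and N3 and carries one hydrogen.

The new bond is C5-O6, and it closes the ring. No pair of bonded atoms comes apart, and the drawing shows the change elsewhere in the bond types. C2-O6 drops to a single bond, C4-C2 rises to a double bond, and C5-N3 goes from a triple bond to a double bond.

A reaction energy is the difference between the reactant and the product, each at its lowest located minimum; the two levels differ in how the energy is computed, not in the structures: the geometries are those of B3LYP-D3(BJ)/def2-SVP; electronic energies in the gas phase are used throughout. At B3LYP-D3(BJ)/def2-SVP this step's reaction energy is -21.5 kcal/mol; at ωB97M-V/def2-TZVP it is -27.7 kcal/mol: a shift of -6.2 kcal/mol. Over 54 counted steps of this class, the shift has its median at -7.9 kcal/mol; -8.7 kcal/mol to -6.6 kcal/mol holds eight of ten; this step, one of those counted, lies over that span. For a further step in this class, take 7.9 kcal/mol off its reaction energy at B3LYP-D3(BJ)/def2-SVP to estimate the one at ωB97M-V/def2-TZVP, with a margin of 1.3 kcal/mol (how far that span reaches from its median); the margin tells how well the one level can stand in for the other in this class, not how accurate either is. For this step the rule yields -21.5 kcal/mol less 7.9 kcal/mol, that is -29.4 kcal/mol; the calculation at ωB97M-V/def2-TZVP has -27.7 kcal/mol, 1.7 kcal/mol away, outside the margin; without the median shift the two values lie 6.2 kcal/mol apart.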